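`[CH:7]#[N+:2][NH-:5].CC(C)O[CH:6]=[CH2:9]`

Two bonds have to be made in this step, C7-C6 and N5-C9, and no bond is broken outright. The three-atom partner `[CH:7]#[N+:2][NH-:5]` offers its carbon end C7 and its nitrogen end N5, with N2 between them carrying the formal positive charge and N5 the negative one. The alkene `CC(C)O[CH:6]=[CH2:9]` carries an isopropoxy group on C6, while C9 is an unsubstituted methylene end. In the drawn structures C7-N2 drops to a double bond and C6-C9 drops to a single bond, and the product `CC(C)O[C@H:6]1[CH:7]=[N:2][NH:5][CH2:9]1` has C6, bearing the isopropoxy group, joined to C7. At the saddle point the reacting atoms form a ring of five atoms.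

What remains open once the connectivity is settled is a matter of energy. How high is the barrier, and how does the number depend on the level at which it is evaluated? A convention is needed here: the level is B3LYP-D3(BJ)/def2-SVP in the gas phase and the energies are given in electronic energy, unless something else is named; a barrier is counted from the separated molecules. The saddle point and the minima on both sides were optimised at that level, and every other level enters as a single point on those structures.

For the geometry's own level the calculation gives a barrier in electronic energy above the separated molecules at B3LYP-D3(BJ)/def2-SVP in the gas phase that comes to 9.4 kcal/mol. The step ends with a -56.7 kcal/mol reaction energy in electronic energy between the separate, relaxed molecules of the two sides at B3LYP-D3(BJ)/def2-SVP in the gas phase.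

What does the variant of this level that lacks the D3(BJ) term return? The result is a barrier in electronic energy above the separated molecules at B3LYP/def2-SVP//B3LYP-D3(BJ)/def2-SVP in the gas phase that comes to 15.2 kcal/mol, and set against B3LYP-D3(BJ)/def2-SVP, B3LYP/def2-SVP//B3LYP-D3(BJ)/def2-SVP raises the barrier, counted from the separated molecules, by 5.9 kcal/mol, both in electronic energy in the gas phase. The accompanying value for the whole step is a -52.3 kcal/mol reaction energy in electronic energy between the separate, relaxed molecules of the two sides at B3LYP/def2-SVP//B3LYP-D3(BJ)/def2-SVP in the gas phase.

Next in the same family comes a barrier in electronic energy above the separated molecules at B3LYP-D3(BJ)/def2-TZVP//B3LYP-D3(BJ)/def2-SVP in the gas phase that comes to 11.5 kcal/mol. In terms of the difference, set against B3LYP-D3(BJ)/def2-SVP, B3LYP-D3(BJ)/def2-TZVP//B3LYP-D3(BJ)/def2-SVP raises the barrier, counted from the separated molecules, by 2.1 kcal/mol, both in electronic energy in the gas phase.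

Turning to another family on the basis set of the geometry, set against B3LYP-D3(BJ)/def2-SVP, PBE0-D3(BJ)/def2-SVP//B3LYP-D3(BJ)/def2-SVP moves the barrier, counted from the separated molecules, by 0.5 kcal/mol, which counts as about the same, both in electronic energy in the gas phase.

The last pair of levels shares one name and differs in basis set. One of them yields a barrier in electronic energy above the separated molecules at M06-2X/def2-TZVP//B3LYP-D3(BJ)/def2-SVP in the gas phase that comes to 14.1 kcal/mol; here set against B3LYP-D3(BJ)/def2-SVP, M06-2X/def2-TZVP//B3LYP-D3(BJ)/def2-SVP raises the barrier, counted from the separated molecules, by 4.7 kcal/mol, both in electronic energy in the gas phase. Its companion yields a barrier in electronic energy above the separated molecules at M06-2X/6-311+G(d,p)//B3LYP-D3(BJ)/def2-SVP in the gas phase that comes to 11.8 kcal/mol, and set against B3LYP-D3(BJ)/def2-SVP, M06-2X/6-311+G(d,p)//B3LYP-D3(BJ)/def2-SVP raises the barrier, counted from the separated molecules, by 2.4 kcal/mol, both in electronic energy in the gas phase.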